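Exam question: by what four paths can `c1ccc([N+:1](=[CH2:5])[O-:9])cc1` and `C1CC1[CH:3]=[CH2:2]` join, how high is the barrier on each, and what sets their transition states apart?

The ring of atoms in which the bonds change has five members: C5, N1 and O9 of the dipole and the two alkene carbons, C2 and C3. C2 is the unsubstituted methylene end of the alkene, and C3 carries the cyclopropyl group. N1 carries the phenyl group. As drawn, neither of these two groups has a bond that forms or breaks. Two new bonds must close the ring, one from C5 and one from O9, and each can go to either alkene carbon. Two orientations are open. In the one drawn as `c1ccc([N+:1](=[CH2:5])[O-:9])cc1.C1CC1[CH:3]=[CH2:2]>>c1ccc([N:1]2[CH2:5][CH2:2][C@@H:3](C3CC3)[O:9]2)cc1`, C5-C2 and O9-C3 form, and the substituted carbon ends up bonded to oxygen. In the one drawn as `c1ccc([N+:1](=[CH2:5])[O-:9])cc1.C1CC1[CH:3]=[CH2:2]>>c1ccc([N:1]2[CH2:5][C@H:3](C3CC3)[CH2:2][O:9]2)cc1`, C5-C3 and O9-C2 form, and the substituted carbon ends up bonded to carbon. Around the product ring the atoms run N1, C5, C2, C3, O9 in the oxygen case and N1, C5, C3, C2, O9 in the carbon case. In every case C5-N1 drops to a single bond, and the alkene bond C2-C3 drops to a single bond as well.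

Each orientation goes by two names, endo and exo, and so four paths stand side by side. The endo and exo paths at oxygen end in `c1ccc([N:1]2[CH2:5][CH2:2][C@@H:3](C3CC3)[O:9]2)cc1` and `c1ccc([N:1]2[CH2:5][CH2:2][C@H:3](C3CC3)[O:9]2)cc1`, two drawings that are mirror images, but each path gives both enantiomers. The endo and exo paths at carbon both end in `c1ccc(N2C[C@H](C3CC3)CO2)cc1`.

Three things are open. How long are the forming bonds at each transition state, and how far have they come? How high is each barrier? Do the reaction energies of the paths go with those barriers?

The bond orders are of Wiberg's kind, in the IAO basis, at B3LYP-D3(BJ)/def2-SVP. Start with the orientation that joins C5 to C2 and O9 to C3. Its endo form shows 2.17 Å for C5-C2 and 2.29 Å for O9-C3 at the transition state of the endo substituted carbon at oxygen path, and the two forming bonds have made 34% of their change in bond order on average. Its exo form shows 2.16 Å for C5-C2 and 2.29 Å for O9-C3 at the transition state of the exo substituted carbon at oxygen path, and the two forming bonds have made 33% of their change in bond order on average. Turn to the orientation that joins C5 to C3 and O9 to C2. Its endo form has 2.17 Å for C5-C3 and 2.18 Å for O9-C2 at the transition state of the endo substituted carbon at carbon path, and the two forming bonds have made 36% of their change in bond order on average. Its exo form has 2.19 Å for C5-C3 and 2.16 Å for O9-C2 at the transition state of the exo substituted carbon at carbon path, and the two forming bonds have made 37% of their change in bond order on average.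

With the four geometries in hand, the heights come next. What follows is electronic energy at ωB97M-V/def2-TZVP on geometries from B3LYP-D3(BJ)/def2-SVP in the gas phase, with each barrier counted from the separated molecules, wherever nothing else is named. For the endo form at oxygen, the calculation gives a barrier of 9.9 kcal/mol in electronic energy above the separated molecules at ωB97M-V/def2-TZVP//B3LYP-D3(BJ)/def2-SVP in the gas phase on the endo substituted carbon at oxygen path. For the exo form at oxygen, it gives a barrier of 8.6 kcal/mol in electronic energy above the separated molecules at ωB97M-V/def2-TZVP//B3LYP-D3(BJ)/def2-SVP in the gas phase on the exo substituted carbon at oxygen path. The endo form at carbon comes to a barrier of 10.7 kcal/mol in electronic energy above the separated molecules at ωB97M-V/def2-TZVP//B3LYP-D3(BJ)/def2-SVP in the gas phase on the endo substituted carbon at carbon path. The exo form at carbon comes to a barrier of 11.4 kcal/mol in electronic energy above the separated molecules at ωB97M-V/def2-TZVP//B3LYP-D3(BJ)/def2-SVP in the gas phase on the exo substituted carbon at carbon path. The series spans a range of 2.8 kcal/mol between the lowest and the highest value of the barrier in electronic energy above the separated molecules at ωB97M-V/def2-TZVP//B3LYP-D3(BJ)/def2-SVP in the gas phase in the series.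

The lowest barrier in electronic energy above the separated molecules at ωB97M-V/def2-TZVP//B3LYP-D3(BJ)/def2-SVP in the gas phase in the series is 8.6 kcal/mol, on the exo substituted carbon at oxygen path. Within the orientation at oxygen, going from the endo substituted carbon at oxygen path to the exo substituted carbon at oxygen path lowers the barrier in electronic energy above the separated molecules at ωB97M-V/def2-TZVP//B3LYP-D3(BJ)/def2-SVP in the gas phase by 1.3 kcal/mol, from 9.9 kcal/mol to 8.6 kcal/mol. In this pair, the exo substituted carbon at oxygen path is favoured over the endo substituted carbon at oxygen path, of the paths computed. Across the two endo forms, the barrier in electronic energy above the separated molecules at ωB97M-V/def2-TZVP//B3LYP-D3(BJ)/def2-SVP in the gas phase on the endo substituted carbon at carbon path, 10.7 kcal/mol, and that on the endo substituted carbon at oxygen path, 9.9 kcal/mol, are about the same. Across the two exo forms, the barrier in electronic energy above the separated molecules at ωB97M-V/def2-TZVP//B3LYP-D3(BJ)/def2-SVP in the gas phase on the exo substituted carbon at oxygen path, 8.6 kcal/mol, is lower than that on the exo substituted carbon at carbon path, 11.4 kcal/mol.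

What sets the transition states apart? As for the place of each saddle point along its path, the transition state is early in all four paths. How evenly do the two forming bonds advance? In rising order of the synchronicity at the transition state: the exo substituted carbon at oxygen path, 0.82, and the endo substituted carbon at oxygen path, 0.84, about the same; the endo substituted carbon at carbon path, 0.92, and the exo substituted carbon at carbon path, 0.94, about the same. For the exo form at carbon, C5-C3 and O9-C2 are about equally far along at the transition state of the exo substituted carbon at carbon path.

Now the reaction energies. In rising order of the reaction energy in electronic energy between the separate, relaxed molecules of the two sides at ωB97M-V/def2-TZVP//B3LYP-D3(BJ)/def2-SVP in the gas phase: the exo substituted carbon at oxygen path, -40.3 kcal/mol, and the endo substituted carbon at oxygen path, -39.8 kcal/mol, about the same; the endo substituted carbon at carbon path, -38.1 kcal/mol, and the exo substituted carbon at carbon path, -37.7 kcal/mol, about the same. Within each orientation, the small gap between the endo and exo reaction energies can only come from the conformers computed. Does the reaction energy go along with the barrier here?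

Among the four paths, in every pair that differs in both, the lower barrier in electronic energy above the separated molecules at ωB97M-V/def2-TZVP//B3LYP-D3(BJ)/def2-SVP in the gas phase goes with the lower reaction energy between the separate, relaxed molecules of the two sides; in one further pair the barrier differs though the reaction energy does not.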